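`C/[C:5]([N:6]=[C:8]=N)=[CH:4]/[CH2:1][CH:3]=O`

Six atoms form the ring in which the bonds change at the saddle point: C8, N6, C5, C4, C1 and C3. The reactant `C/[C:5]([N:6]=[C:8]=N)=[CH:4]/[CH2:1][CH:3]=O` holds five of the six links of this ring already. C3, the carbon of the aldehyde group, is bonded to the methylene carbon C1; C1 is bonded to C4, C4 is doubly bonded to C5, C5 carries N6, and N6 is doubly bonded to C8, the central carbon of the cumulated nitrogen-carbon-nitrogen unit. The missing link lies between the two ends. In the product `[H]/N=[C:8](/[N:6]=[C:5](/C)[CH:4]=[CH2:1])[CH:3]=O` the bond C8-C3 forms and the bond C3-C1 breaks, so the aldehyde group has moved from one end of the chain to the other. The bonds between shift along: C4-C1 rises to a double bond, C5-C4 drops to a single bond, C5-N6 rises to a double bond, and C8-N6 drops to a single bond. The outer nitrogen keeps its double bond to C8.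

How high is the saddle point of this shift above the reactant minimum, and how much does the answer move when the level is changed? A convention comes before any energy: the level is B3LYP-D3(BJ)/def2-SVP in the gas phase and the energies are given in electronic energy, unless something else is named; a barrier is counted from the minimum at the reactant end of the path. The calculation gives a barrier in electronic energy above the minimum at the reactant end of the path at B3LYP-D3(BJ)/def2-SVP in the gas phase that comes to 41.4 kcal/mol. For the product side it gives a reaction energy in electronic energy between the minima at the two ends of the path at B3LYP-D3(BJ)/def2-SVP in the gas phase that comes to 10.0 kcal/mol. What belongs to the dispersion term? The calculation finds that at B3LYP-D3(BJ)/def2-SVP, in electronic energy, the D3(BJ) dispersion term lowers the barrier, counted from the minimum at the reactant end of the path, by 1.2 kcal/mol. Next come the two levels with the other basis set, as single points on the same set of structures. With the one, in electronic energy in the gas phase, the change from B3LYP-D3(BJ)/def2-SVP to M06-2X/def2-TZVP//B3LYP-D3(BJ)/def2-SVP raises the barrier, counted from the minimum at the reactant end of the path, by 4.0 kcal/mol, and the calculation gives a reaction energy in electronic energy between the minima at the two ends of the path at M06-2X/def2-TZVP//B3LYP-D3(BJ)/def2-SVP in the gas phase that comes to 10.9 kcal/mol. With the other, in electronic energy in the gas phase, the change from B3LYP-D3(BJ)/def2-SVP to ωB97M-V/def2-TZVP//B3LYP-D3(BJ)/def2-SVP raises the barrier, counted from the minimum at the reactant end of the path, by 3.5 kcal/mol, and the calculation gives a reaction energy in electronic energy between the minima at the two ends of the path at ωB97M-V/def2-TZVP//B3LYP-D3(BJ)/def2-SVP in the gas phase that comes to 8.2 kcal/mol. Set side by side, the calculation gives the four barriers as follows: keeping the structures of the saddle point and of the minima on both sides as B3LYP-D3(BJ)/def2-SVP gave them, the barrier in electronic energy above the minimum at the reactant end of the path in the gas phase is 41.4 kcal/mol at B3LYP-D3(BJ)/def2-SVP, 42.6 kcal/mol at B3LYP/def2-SVP, 45.4 kcal/mol at M06-2X/def2-TZVP and 44.9 kcal/mol at ωB97M-V/def2-TZVP.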